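Question: how far along its path does the saddle point of this step lie, and where does that place the step among the others of its class?

The path begins at the reactant end, before any bond has started to change, and the step as drawn, with labels on the reacting atoms, is `COC(=O)c1ccc(-c2ccc[c:6]([N+:9]#[C-:8])c2)cc1>>COC(=O)c1ccc(-c2ccc[c:6]([C:8]#[N:9])c2)cc1`. The step drawn here, read from left to right, is a rearrangement of an isocyanide to a nitrile.

The reactant holds two benzene rings, each of six carbon atoms, joined by a single bond. One ring carries the ester group, a methoxy group on a carbonyl carbon, at the position para to that link. The other ring carries the isocyanide group at the position meta to the link.

C6 is the ring carbon that bears this group. It is bonded to N9, and N9 is joined to the terminal carbon C8 by a triple bond. As drawn, N9 carries a formal positive charge and C8 a formal negative charge, and C8 bears no substituent of its own. On each side of C6 stands a ring carbon with a hydrogen on it. One of these two carbons separates C6 from the ring carbon that bears the second benzene ring. The ester group stands on that second ring, and none of its atoms is bonded to C6, N9 or C8.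

Two bonds change. C6-C8 forms and C6-N9 breaks, both in the same step, and C6 exchanges N9 for C8 as its partner. The two atoms of the group stay joined to each other by a triple bond on both sides of the arrow, with their places swapped: in the product C8 stands on the ring and N9 is the terminal atom. The formal charges are gone from the drawing. The product is `COC(=O)c1ccc(-c2cccc(C#N)c2)cc1`, which has a cyano group on the ring position where the isocyanide group stood. Both rings, the link between them and the ester group are drawn alike at the two ends of the path.

A bond's progress is the share made of its change in Wiberg bond order from end to end of the path; the energies, electronic, in the gas phase, at B3LYP-D3(BJ)/def2-SVP, count from the minimum at the reactant end of the path. This step's barrier is 42.2 kcal/mol and its reaction energy -19.2 kcal/mol. The saddle point has C6-C8 at 1.64 Å (bond order 0.68) and C6-N9 at 1.78 Å (bond order 0.45). On the mean the two forming and breaking bonds have come 60% of their way at the saddle point; the 195 steps of its class computed alike show a median of 61%, eight of ten between 53% and 62%: this step lies inside that span. Beside two other classes computed alike, from the most downhill on, each with its median reaction energy and the median of how far the bonds have come at its saddle points: 65 steps of the kind a loss of carbon dioxide from a dioxazolone to an isocyanate (the Lossen type): -46.0 kcal/mol, 45%; this step's own class, 195 steps: -19.3 kcal/mol, 61%; 632 steps of the kind an electrocyclic ring opening of a cyclobutenone to a vinylketene: -1.5 kcal/mol, 59%. Within 8 points of the median of this step's class: there lie eight of ten or more of its steps, and so much a next step of the class has to allow for.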